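On seeing the structures, the forecaster thought of a three-atom unit adding across a double bond to close a ring. The drawing shows this much: partner A is `[CH2-:7][N+:1]#[C:5]CC`, which bears N1, C5 and C7, and partner B is `[CH2:3]=[CH:4]COC`, which bears C3 and C4. In partner A the nitrogen N1 sits between the two carbons C5 and C7, with C5 carrying an ethyl group and C7 being a methylene end with a formal negative charge. In partner B the double bond joins the terminal methylene C3 to C4, and C4 carries the methoxymethyl arm. The whole change is `CC[C:5]#[N+:1][CH2-:7].COC[CH:4]=[CH2:3]>>CC[C:5]1=[N:1][CH2:7][CH2:3][C@H:4]1COC`. The bond C5-C4 forms and the bond C7-C3 forms as the double bond C4-C3 becomes single, so a five-membered ring closes, with the nitrogen doubly bonded to the ethyl-bearing carbon in the product `CCC1=NCC[C@H]1COC`.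

The forecaster reasoned that an ylide of this kind would be among the most reactive of such three-atom partners. It thought that the alkene would be an ordinary one, since the ether oxygen stands one carbon removed from the double bond. The forecaster argued that the carbanion end C7 should be the nucleophilic one (probably a mistake, since in such an ylide that is usually the nitrile carbon, here C5) and should take the unsubstituted C3, while C5 should close onto the substituted C4. From that it expected the stronger bonding and the shorter forming bond at the transition state to be C7-C3, and it expected C5-C4 to be the longer one. The forecaster assumed that bending the linear ylide would cost some energy, and that the methoxymethyl arm next to C5 would add a little to it. The barrier was therefore expected to be low but not negligible. For so reactive a pair the forecaster pictured an early transition state, in which both new bonds would still be long.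

Now to the optimised saddle point, starting with the geometry of the two forming bonds. On the substituted side of the alkene it has a C5-C4 distance of 2.45 Å at the transition state. For this distance, the forecast of 2.55 Å for C5-C4 was 0.10 Å too long, which counts as a hit. On the methylene side the same structure has a C7-C3 distance of 2.51 Å. The forecast of 2.25 Å for C7-C3 was 0.26 Å too short. Set side by side, C5-C4 at the transition state, 2.45 Å, is shorter than C7-C3, 2.51 Å. The guess that C7-C3 would be the shorter forming bond did not hold. For scale, the finished ring shows a C5-C4 distance of 1.53 Å at the product end of the path and a C7-C3 distance of 1.55 Å.

How much bonding is there at those distances? A word on the bookkeeping is needed here: charges are IAO charges and bond orders are Wiberg bond orders in the IAO basis, at B3LYP-D3(BJ)/def2-SVP. By that measure, the bond order of C5-C4 at the transition state, 0.22, and that of C7-C3, 0.24, are about the same. The calculation also assigns a synchronicity of 0.97 at the transition state. The old bonds can be asked the same question: the saddle point has C4-C3 with a bond order of 1.70 at the transition state and C7-N1 with a bond order of 1.44. Across the pair of new bonds, on average the two forming bonds stand at 23% of their change in bond order. As to where the saddle point lies along the way, the blind forecast that the transition state would be early holds: this is an early transition state.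

That leaves the energies, and their convention comes with them: unless something else is named, an energy here is an electronic energy at ωB97M-V/def2-TZVP on geometries from B3LYP-D3(BJ)/def2-SVP in the gas phase, and a barrier is counted from the separated molecules. What does it cost to bring each molecule into shape? In the computed split, the electronic distortion energy of partner A at B3LYP-D3(BJ)/def2-SVP in the gas phase, 9.3 kcal/mol, is larger than that of partner B, 6.0 kcal/mol. Against these costs stands an electronic interaction energy of -13.9 kcal/mol between the two distorted partners at the transition state at B3LYP-D3(BJ)/def2-SVP in the gas phase. The ring closure itself comes with a reaction energy of -79.1 kcal/mol in electronic energy between the separate, relaxed molecules of the two sides at ωB97M-V/def2-TZVP//B3LYP-D3(BJ)/def2-SVP in the gas phase. The climb to the saddle point comes out as a 4.9 kcal/mol barrier in electronic energy above the separated molecules at ωB97M-V/def2-TZVP//B3LYP-D3(BJ)/def2-SVP in the gas phase. On that height, the blind forecast of 11.0 kcal/mol for the barrier in electronic energy above the separated molecules at ωB97M-V/def2-TZVP//B3LYP-D3(BJ)/def2-SVP in the gas phase was 6.1 kcal/mol too high.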